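`CN(C)[C@H]1[C@H](C=O)[C@@H:9]2[N:2]=[N:7][C@@:3]1(C)[N:5]=[N:1]2`

C3 carries a methyl group, and the ring carbon next to it carries a dimethylamino group. C9 carries a hydrogen, and the ring carbon next to it carries a formyl group. Here is the step: `CN(C)[C@H]1[C@H](C=O)[C@@H:9]2[N:2]=[N:7][C@@:3]1(C)[N:5]=[N:1]2>>CN(C)[C@H]1[C@H](C=O)[CH:9]=[N:2][N:7]=[C:3]1C.[N:1]#[N:5]`. As drawn, from left to right, this step is a retro-Diels-Alder loss of dinitrogen from the bicyclic adduct of an azine and an alkene.

I read the bonds now. N1 and N5 make up one bridge between C9 and C3. N2 and N7 make up the other. C3-N5 breaks. N1-C9 breaks. C3-N7 rises to a double bond, and C9-N2 rises to a double bond. N2-N7 drops to a single bond. N1 and N5 leave as dinitrogen. The ring that stays has six members.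

How high is the climb? The forecaster reasoned that dinitrogen would be the most stable small molecule to expel. The forecaster reasoned that the bicycle would hold the bridge ready for departure. The forecaster expected a low barrier because the product side would lie so far downhill. The forecaster expected a very negative reaction energy from the nitrogen triple bond and the new conjugation.

Now I need a frame. What follows is electronic energy at ωB97M-V/def2-TZVP on geometries from B3LYP-D3(BJ)/def2-SVP in the gas phase wherever nothing else is named, with each barrier counted from the reactant at its lowest located minimum.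

I start from the bare electronic energy. The calculation gives a 13.6 kcal/mol barrier in electronic energy above the reactant at its lowest located minimum at ωB97M-V/def2-TZVP//B3LYP-D3(BJ)/def2-SVP in the gas phase. On this height, the blind forecast of 14.0 kcal/mol for the barrier in electronic energy above the reactant at its lowest located minimum at ωB97M-V/def2-TZVP//B3LYP-D3(BJ)/def2-SVP in the gas phase came out 0.4 kcal/mol too high, which counts as a hit.

Now I walk through the kinds of energy, one at a time. Zero-point energy comes first, and I write down an 11.8 kcal/mol barrier in electronic energy with zero-point energy above the reactant at its lowest located minimum at ωB97M-V/def2-TZVP//B3LYP-D3(BJ)/def2-SVP in the gas phase. Enthalpy is next, with a 12.1 kcal/mol barrier in enthalpy above the reactant at its lowest located minimum at ωB97M-V/def2-TZVP//B3LYP-D3(BJ)/def2-SVP in the gas phase. Harmonic free energy gives an 11.5 kcal/mol barrier in free energy (harmonic, 1 atm) above the reactant at its lowest located minimum at ωB97M-V/def2-TZVP//B3LYP-D3(BJ)/def2-SVP in the gas phase. The low-mode treatment brings an 11.6 kcal/mol barrier in free energy (low modes after Grimme, 1 atm) above the reactant at its lowest located minimum at ωB97M-V/def2-TZVP//B3LYP-D3(BJ)/def2-SVP in the gas phase.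

One choice remains. A standard state fixes the concentration at which each dissolved species is counted, and a free energy refers to that concentration. With this state, the harmonic treatment brings an 11.5 kcal/mol barrier in free energy (harmonic, 1 M) above the reactant at its lowest located minimum at ωB97M-V/def2-TZVP//B3LYP-D3(BJ)/def2-SVP in the gas phase. The low-mode treatment brings an 11.6 kcal/mol barrier in free energy (low modes after Grimme, 1 M) above the reactant at its lowest located minimum at ωB97M-V/def2-TZVP//B3LYP-D3(BJ)/def2-SVP in the gas phase.

Now I keep the geometries and change the level. With the saddle point and the minima on both sides kept as optimised at B3LYP-D3(BJ)/def2-SVP, the barrier in electronic energy above the reactant at its lowest located minimum in the gas phase comes to 10.9 kcal/mol at B3LYP-D3(BJ)/def2-SVP, 10.4 kcal/mol at B3LYP/6-31G(d), 13.4 kcal/mol at PBE0-D3(BJ)/def2-TZVP, 13.9 kcal/mol at ωB97X-D/def2-TZVP and 13.6 kcal/mol at ωB97M-V/def2-TZVP. I take the shifts in turn. Here, going from B3LYP-D3(BJ)/def2-SVP to B3LYP/6-31G(d)//B3LYP-D3(BJ)/def2-SVP, in electronic energy in the gas phase, moves the barrier, counted from the reactant at its lowest located minimum, by 0.5 kcal/mol, which counts as about the same. Next, going from B3LYP-D3(BJ)/def2-SVP to PBE0-D3(BJ)/def2-TZVP//B3LYP-D3(BJ)/def2-SVP, in electronic energy in the gas phase, raises the barrier, counted from the reactant at its lowest located minimum, by 2.5 kcal/mol. Finally, going from B3LYP-D3(BJ)/def2-SVP to ωB97X-D/def2-TZVP//B3LYP-D3(BJ)/def2-SVP, in electronic energy in the gas phase, raises the barrier, counted from the reactant at its lowest located minimum, by 3.0 kcal/mol.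

Where does the step lead? I note a reaction energy in electronic energy between the minima at the two ends of the path at B3LYP-D3(BJ)/def2-SVP in the gas phase that comes to -32.2 kcal/mol. I note a reaction energy in electronic energy between the minima at the two ends of the path at ωB97M-V/def2-TZVP//B3LYP-D3(BJ)/def2-SVP in the gas phase that comes to -35.1 kcal/mol. I note a reaction energy in electronic energy between the separate, relaxed molecules of the two sides at ωB97M-V/def2-TZVP//B3LYP-D3(BJ)/def2-SVP in the gas phase that comes to -35.7 kcal/mol. The blind forecast of -47.0 kcal/mol for the reaction energy in electronic energy between the separate, relaxed molecules of the two sides at ωB97M-V/def2-TZVP//B3LYP-D3(BJ)/def2-SVP in the gas phase came out 11.3 kcal/mol too low.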